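In `FC(F)[C:7]#[N+:9][N-:2]c1ccccc1.C1C[C:8](=[O:6])C1>>FC(F)[C:7]1=[N:9][N:2](c2ccccc2)[C:8]2(CCC2)[O:6]1` two bonds have to be made, C7-O6 and N2-C8. No bond is drawn as breaking outright: C7-N9 is a triple bond on the left and a double bond on the right, and O6-C8 drops to a single bond. The step drawn here, read from left to right, is a 1,3-dipolar cycloaddition of a nitrile imine to a carbonyl group. Partner A is `FC(F)[C:7]#[N+:9][N-:2]c1ccccc1`, which bears N2, C7 and N9, and partner B is `[O:6]=[C:8]1CCC1`, which bears O6 and C8.

Now the drawing, atom by atom. C7 carries a difluoromethyl group and sits at one end of the three-atom chain C7, N9, N2. N2 carries a phenyl ring and a formal negative charge, and N9 between them carries a formal positive charge. C8 is the carbonyl carbon of a ketone, with O6 as its oxygen. The new ring closes from both ends of that chain: C7 takes O6 and N2 takes C8. Partner B is a four-membered ring, and the product gains a new five-membered ring that shares one carbon with it.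

A chemist planning this reaction wants four things settled. How far apart are the reacting atoms at the transition state? Has one new bond got further than the other? Does charge pass between the partners? How high is the climb, and where does the step end?

The optimised saddle point has C7-O6 at 1.97 Å and N2-C8 at 2.28 Å at the transition state. At the other end stand C7-O6 measuring 1.36 Å at the product end of the path and N2-C8 measuring 1.47 Å. Bond orders are Wiberg bond orders in the IAO basis and charges are IAO charges, at B3LYP-D3(BJ)/def2-SVP. The bond order of C7-O6 at the transition state, 0.30, and that of N2-C8, 0.25, are about the same. C7-O6 has covered 28% of the way to its product bond order at the transition state, and N2-C8 has covered 25% of the way to its product bond order. At the transition state, C7-O6 and N2-C8 are about equally far along. Among the bonds already present, the saddle point has C7-N9 with a bond order of 2.05 at the transition state, O6-C8 with a bond order of 1.58 and N9-N2 with a bond order of 1.37. The transition state is early, and the path runs in one stage. On the charge question, partner A has given up 0.03 e of charge at the transition state, and partner B has taken up 0.03 e of charge at the transition state.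

Now the cost of getting there. What follows is free energy (low modes after Grimme, 1 atm) at ωB97M-V/def2-TZVP on geometries from B3LYP-D3(BJ)/def2-SVP in the gas phase, with each barrier counted from the separated molecules, wherever nothing else is named. The calculation gives a 22.2 kcal/mol barrier at ωB97M-V/def2-TZVP//B3LYP-D3(BJ)/def2-SVP in the gas phase, in free energy (low modes after Grimme, 1 atm), above the separated molecules. What does a solvent do to that climb? At B3LYP-D3(BJ)/def2-SVP, in electronic energy, the SMD (solvation model based on density) continuum model of toluene in place of the gas phase raises the barrier, counted from the separated molecules, by 3.0 kcal/mol. At B3LYP-D3(BJ)/def2-SVP, in electronic energy, the SMD (solvation model based on density) continuum model of acetonitrile in place of the gas phase raises the barrier, counted from the separated molecules, by 4.5 kcal/mol. The step closes with a reaction energy of -36.4 kcal/mol at ωB97M-V/def2-TZVP//B3LYP-D3(BJ)/def2-SVP in the gas phase, in free energy (low modes after Grimme, 1 atm), between the separate, relaxed molecules of the two sides.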